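`C[C:4]([O:5][CH2:3][C:6](C1CCCC1)=[CH2:8])=[S:9]`

Start with the ring of the reacting atoms at the saddle point: six atoms, S9, C4, O5, C3, C6 and C8, in a chair. The step as drawn, labels on: `C[C:4]([O:5][CH2:3][C:6](C1CCCC1)=[CH2:8])=[S:9]>>C[C:4](=[O:5])[S:9][CH2:8][C:6](C1CCCC1)=[CH2:3]`. As drawn, from left to right, this step is a concerted [3,3] rearrangement of an O-allylic thiono compound to the S-allylic thiolo compound.

Now both structures, atom by atom, for when I come back to this and have lost track of the labels. The reactant is `[CH2:8]=[C:6]([CH2:3][O:5][C:4](C)=[S:9])C1CCCC1`. At its thiono end, C4 carries a methyl group, a double bond to S9 and a single bond to O5. O5 goes on to the methylene carbon C3, C3 goes on to C6, and C6 has a double bond to the methylene end C8. The product is `[CH2:3]=[C:6]([CH2:8][S:9][C:4](C)=[O:5])C1CCCC1`. Here C4 carries the same methyl group, now with a double bond to O5 and a single bond to S9. S9 goes on to the methylene carbon C8, C8 goes on to C6, and C6 has a double bond to the methylene end C3. Same atoms on both sides, so the product is an isomer of the reactant: oxygen and sulfur have traded places on C4, and the three-carbon unit is attached by its other end.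

Bond by bond, then. S9-C8 forms, a new bond from sulfur to carbon. O5-C3 breaks. That is one bond made and one lost, in the same step. Around them the drawn double bonds shift: C4-O5 rises to a double bond and S9-C4 drops to a single bond, on the heteroatom side. On the carbon side, C3-C6 rises to a double bond and C6-C8 drops to a single bond.

What the reacting atoms bear, as drawn. O5 links C4 to C3 in the reactant, and S9 links C4 to C8 in the product; each heteroatom has just those neighbours on its single-bonded side. C3 and C8 each bear two hydrogens in both structures. C4 bears the methyl group. C6, the middle carbon of the three, bears the cyclopentyl group in both structures.

A bond's progress is the share made of its change in Wiberg bond order from end to end of the path; the energies, electronic, in the gas phase, at B3LYP-D3(BJ)/def2-SVP, count from the minimum at the reactant end of the path. The step has a barrier of 28.4 kcal/mol and a reaction energy of -11.4 kcal/mol. At the saddle point S9-C8 measures 2.63 Å (bond order 0.27) and O5-C3 measures 1.91 Å (bond order 0.42). On the mean the two forming and breaking bonds have come 40% of their way at the saddle point; the 205 steps of its class computed alike show a median of 42%, eight of ten between 40% and 44%: this step lies at the lower edge of that span, within a point of its end. These steps split at their median reaction energy, -11.7 kcal/mol: the more downhill half has its saddle points at a median of 41%, the other half at 43%: 2 points apart, the more downhill half the less far along, but step by step the tie is weak (a correlation of +0.47 between reaction energy and progress; under +0.50): in this class the two halves do not part clearly; this step is of the less downhill half. Over 167 classes computed alike the classes' saddle points lie at a median of 26% in the most downhill third of the classes, by their median reaction energies (-107.9 kcal/mol to -35.0 kcal/mol), of 39% in the middle third and of 51% in the third at the uphill end (-7.8 kcal/mol to +38.4 kcal/mol); this step's class, at -11.7 kcal/mol, stands in the middle third; for related steps textbooks know this direction, the more downhill the earlier the saddle point, as the Hammond postulate. Over the steps of this step's class the bond in S9-C8's place is the further along at the saddle point in 0 of every 100, the one in O5-C3's place in 77; in 23 the two are level or no call can be made; in this step O5-C3 is the further along. In this step's class the bonds have come within 2 points of the class's median in eight of ten or more of the steps: so much to allow for on a next step of the class.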